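`C[C:8]([CH:7]=[CH2:6])=[CH2:9].c1cncc(C[CH:4]=[O:2])c1`

Let us look at what is drawn on the board. We have a diene that carries one group on C8, a methyl group in `C=CC(=C)C` and a fluoro group in `C=CC(=C)F`, and the aldehyde `[O:2]=[CH:4]Cc1cccnc1`, whose C4 bears a methylene linked to a pyridine ring. Nothing else differs between the two partners. For the methyl member, the whole step is drawn as `C[C:8]([CH:7]=[CH2:6])=[CH2:9].c1cncc(C[CH:4]=[O:2])c1>>C[C:8]1=[CH:7][CH2:6][C@@H:4](Cc2cccnc2)[O:2][CH2:9]1`.

Two bonds form, C6-C4 and C9-O2. C7-C8 rises to a double bond, C6-C7 drops to a single bond, C8-C9 drops to a single bond, and C4-O2 drops to a single bond. At the transition state the reacting atoms form a ring of six atoms, endo in both members.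

Now, where does the varied group stand? C8 forms neither new bond. It is bonded directly to C9, one end of the diene, and C7 lies between it and C6, the other end. That leaves us with some questions. How high is the barrier with each group? Does the new bond beside the group, C9-O2, look different from one member to the other? Does the remote one, C6-C4, look different as well?

We need an energy now. The level is ωB97M-V/def2-TZVP//B3LYP-D3(BJ)/def2-SVP in the gas phase, the energies are given in electronic energy and a barrier is counted from the separated molecules, unless something else is named. From the methyl member to the fluoro member the barrier in electronic energy above the separated molecules at ωB97M-V/def2-TZVP//B3LYP-D3(BJ)/def2-SVP in the gas phase goes up by 3.7 kcal/mol, from 24.0 kcal/mol to 27.7 kcal/mol.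

Next we turn to the two saddle points, and we fix our terms for them: by bond order is meant the Wiberg bond order in the IAO basis, by charge the IAO charge, at B3LYP-D3(BJ)/def2-SVP. Where on the path do these points stand? The transition state is central in both members.

We begin with the bond beside the group. How long is C9-O2 in each member? C9-O2 at the transition state of the fluoro member, 2.04 Å, is shorter than that bond at the transition state of the methyl member, 2.09 Å. And what charge does its carbon carry? The charge on C9 at the transition state of the fluoro member, -0.18 e, is more negative than that at the transition state of the methyl member, -0.14 e. At the oxygen end of that bond, the methyl member has -0.46 e on O2 at the transition state of the methyl member, and the fluoro member has -0.44 e on O2 at the transition state of the fluoro member.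

Then we move two bonds away from the group, to the other new bond and its two atoms. The two members are about the same in the C6-C4 distance, the charge on C6 and the charge on C4, all at the transition state.

How do the two new bonds compare within each member? C6-C4 is further along than C9-O2 at the transition state of the methyl member. For the fluoro member, the optimised structure has 2.01 Å for C6-C4 and 2.04 Å for C9-O2 at the transition state of the fluoro member.

Where does the step end, once the ring is closed? The reaction energy in electronic energy between the separate, relaxed molecules of the two sides at ωB97M-V/def2-TZVP//B3LYP-D3(BJ)/def2-SVP in the gas phase for the methyl member, -29.7 kcal/mol, is lower than that for the fluoro member, -27.6 kcal/mol.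

One comparison of barriers remains on our list. The barrier in electronic energy above the separated molecules at B3LYP-D3(BJ)/def2-SVP in the gas phase for the methyl member, 17.2 kcal/mol, is lower than that for the fluoro member, 21.9 kcal/mol.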